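Groups at the reacting atoms, as drawn: `C[Si](C)(C)/[C:10](=[C:3](\C)[N-:4][N+:5]#[C:9]C)[CH3:7]>>C[Si](C)(C)[C:10](/[C:3](C)=[N:4]\[N:5]=[CH:9]\C)=[CH2:7]`. C9, the nitrile carbon, carries a methyl group. C7 is a methyl carbon on C10, and C10 also bears the trimethylsilyl group. C3, the carbon between C10 and N4, carries a methyl group of its own.

As drawn, from left to right, this step is a [1,6] shift of hydrogen from a methyl group, cis to the dipole on the far carbon of the vinyl group, to the nitrile carbon of an N-vinyl nitrile imine, giving an azine. This shift is one of two rival steps of this nitrile imine, and this calculation does not show it to beat the other, ring closure to a 4H-pyrazole.

Left side: one open-chain molecule, the nitrile imine, with a triple bond between N5 and C9, a formal plus charge on N5, a formal minus charge on N4, and a double bond at C10-C3. Right side: one open-chain molecule, the azine, with no formal charge on any atom. Counting along the chain from C7 to C9 gives six atoms: C7, C10, C3, N4, N5, C9. H7 starts on C7 and ends on C9: H7-C7 breaks, and H7-C9 is the new bond. C7-C10 rises to a double bond, which leaves C7 as a methylene end. C10-C3 drops to a single bond. C3-N4 rises to a double bond. N5-C9, triple on the left, is double on the right, and C9 now holds the former H7 beside its methyl group.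

A reaction energy here is the product side's energy less the reactant side's, taken between the reactant and the product, each at its lowest located minimum; the class is one in which one molecule becomes another; geometries, harmonic frequencies and energies are all computed at B3LYP-D3(BJ)/def2-SVP in the gas phase. The electronic reaction energy of this step, -23.5 kcal/mol, becomes -23.4 kcal/mol with zero-point energy: the correction amounts to +0.1 kcal/mol. Zero-point energy is what vibrations hold even at absolute zero, and the correction is its change from the reactant side to the product side; the number of molecules stays the same, so no free motion is traded for vibration: the correction comes from vibrations that have grown stiffer or softer. Over all 17,607 computed steps in which one molecule becomes another, whatever their class, none larger than 26 non-hydrogen atoms, the correction has a median of 0.0 kcal/mol, and four in five lie between -0.9 kcal/mol and +1.9 kcal/mol; without a class to go by, the rule by the count of molecules gives the estimate: the electronic reaction energy itself, with a margin of 1.9 kcal/mol. Within the class, over 99 counted steps, the correction has its median at +0.7 kcal/mol; +0.3 kcal/mol to +1.0 kcal/mol holds four of five; the step told here stands under that range. The class's rule gives a further step's reaction energy with zero-point energy as its electronic reaction energy plus 0.7 kcal/mol, and its margin is 0.4 kcal/mol, and at least four in five of the counted corrections lie that near the median; neither margin says how accurate a reaction energy is at this level: each measures the spread of the correction; 0.4 kcal/mol on a median correction of 0.7 kcal/mol: more than half: what the class adds for a further step is the direction of the correction more than a number. Here the rule by the count of molecules leaves -23.5 kcal/mol as it stands, and the calculation gives -23.4 kcal/mol: a gap of 0.1 kcal/mol, inside that rule's margin of 1.9 kcal/mol. With the class known, -23.5 kcal/mol plus 0.7 kcal/mol comes to -22.8 kcal/mol, which leaves 0.6 kcal/mol to the computed -23.4 kcal/mol, outside the class's margin of 0.4 kcal/mol; on this step the rule by the count of molecules is the closer of the two. B3LYP-D3(BJ)/def2-SVP puts this step's electronic reaction energy too high: on the same geometries ωB97M-V/def2-TZVP gives -31.9 kcal/mol.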